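Can you take me through this step, from the structures to the energy at the top?

Gladly. Start with what the drawing shows: `CCC[CH2:8][C:4][O:1]C>>CCC/[CH:8]=[CH:4]\[O:1]C`. On the left, C4 has two neighbours: O1, which bears a methyl group, and C8. C4 carries no hydrogen there. C8 carries a propyl chain, one further hydrogen and H8. On the right, the former H8 stands on C4, so C4 has three neighbours: O1, C8 and the former H8. C8 keeps the propyl chain and the further hydrogen. H8 is the one atom that changes its neighbour in the drawing. Reading across the arrow, H8-C4 forms and H8-C8 breaks. C8-C4 rises to a double bond. O1 stays bound to C4 and to its methyl group on both sides. The propyl chain on C8 is also the same on both sides of the arrow. No formal charge is drawn on either side.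

The step drawn here, read from left to right, is a 1,2-shift of hydrogen in a singlet carbene.

The heights and distances at C4, C8 and H8 have to come from the calculation. For the numbers from here on, barriers are counted from the minimum at the reactant end of the path; unless something else is named they are given in electronic energy, in the gas phase, at B3LYP-D3(BJ)/def2-SVP. Likewise, by bond order is meant the Wiberg bond order in the IAO basis.

The atom to watch is H8, with its two carbons C8 and C4. For the bonds at H8, at 1% of the stretch of the path in which the bonds change the electronic energy at B3LYP-D3(BJ)/def2-SVP in the gas phase is 3.7 kcal/mol above the minimum at the reactant end of the path, with H8-C4 at 1.88 Å (bond order 0.06), H8-C8 at 1.12 Å (0.86).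

From here, keep your eye on the same two bonds. Where does the transition state lie? The transition state comes at 55% of the stretch of the path in which the bonds change. What do H8-C4 and H8-C8 look like at that point? At 55% of the stretch of the path in which the bonds change the electronic energy at B3LYP-D3(BJ)/def2-SVP in the gas phase is 20.5 kcal/mol above the minimum at the reactant end of the path, with H8-C4 at 1.31 Å (bond order 0.48), H8-C8 at 1.36 Å (0.43). How should we place that transition state on the scale of the bond changes? Judged by how far the bond changes have come at the transition state, 52% on average (under 40% early, over 60% late), the transition state is central; the per cent of the stretch says where it lies on the way, which is another measure.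

How high does the transition state stand? The calculation gives a barrier of 20.5 kcal/mol in electronic energy above the minimum at the reactant end of the path at B3LYP-D3(BJ)/def2-SVP in the gas phase. Beside it stands a barrier of 21.5 kcal/mol in electronic energy above the minimum at the reactant end of the path at ωB97M-V/def2-TZVP//B3LYP-D3(BJ)/def2-SVP in the gas phase. Along the path the bonds change in one stage.

Now take H8-C4 and H8-C8 again: at 94% of the stretch of the path in which the bonds change the electronic energy at B3LYP-D3(BJ)/def2-SVP in the gas phase is 2.1 kcal/mol below the minimum at the reactant end of the path, with H8-C4 at 1.14 Å (bond order 0.87), H8-C8 at 1.75 Å (0.06). Note that the point at 94% of that stretch is not the path's end: its energy stands 40.1 kcal/mol above the minimum at the product end of the path. The calculation finds a reaction energy in electronic energy between the minima at the two ends of the path at B3LYP-D3(BJ)/def2-SVP in the gas phase that comes to -42.2 kcal/mol.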